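Look at the reactant, `[CH2:1]=[CH:8]COc1[c:5]c(c(c2c1C(=O)c1c(O)c(CC=C(C)C)ccc1O[C@@H]2O)OCC=C(C)C)C`. C5 is a ring carbon with no hydrogen, and it sits between a ring carbon bearing a methyl group and a ring carbon bearing the allyl ether oxygen. That oxygen carries a methylene group, and this methylene carries C8, the inner alkene carbon, with C1 as the terminal methylene. The product is `Oc1c(CC=C(C)C)ccc2O[C@H](O)c3c(C(=O)c21)c1OC[C@H:8]([CH2:1])[c:5]1c(c3OCC=C(C)C)C`. One new bond has to form, C8-C5, and it closes a ring that holds the ether oxygen. C1-C8 becomes single. In the product, C1 is a methylene carbon with an open valence.

The step is an attack of an aryl radical on an allyl group that closes a five-membered ring.

The forecaster reasoned that an aryl radical is very reactive and that the new bond to an aryl carbon is strong. It expected a strongly exothermic step with an early transition state. It thought the short tether would need only a slight reorganisation of the chain. The main cost should be bringing the alkene over the ring edge, and the forecaster argued that this oblique approach would keep the barrier above zero. With an early transition state, the forming bond should be long there. The ring tie should make it slightly shorter than in an addition between two separate molecules.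

The optimised transition state has a C8-C5 distance of 2.35 Å at the saddle point and a C1-C8 distance of 1.34 Å at the saddle. On the forming bond, the forecast of 2.29 Å for C8-C5 turned out 0.06 Å too short. Beside these stands a C1-C8 distance of 1.32 Å at the start of the path. Next come a C8-C5 distance of 1.52 Å at the path's end and a C1-C8 distance of 1.48 Å at the product end.

For the energy, barriers count from the starting minimum, as gas-phase electronic energy. Both energies and geometries come from a neural network potential, OrbMol v2. The step has a barrier that comes to 2.1 kcal/mol. The blind forecast of 5.5 kcal/mol for the barrier came out 3.4 kcal/mol too high. As for where the step finishes, the calculation reports a reaction energy that comes to -34.6 kcal/mol between the path's two minima. The barrier rests on a single initial conformer. The potential was trained to match ωB97M-V in def2-TZVPD.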